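`CS/[CH:8]=[CH:3]/[CH:9]=[CH2:4].C=CC(=O)[CH:6]=[CH2:2]`

The forecaster's first thought on seeing the two structures was that a six-membered ring should close in one go. What the drawings show is plain enough. One molecule is a chain of four carbons, C8, C3, C9 and C4, with a methylthio group on C8. The other is a ketone with a vinyl group on either side of the carbonyl, and one of those vinyl groups, C6 and C2, takes part. To fix the names, partner A is `[CH2:4]=[CH:9]/[CH:3]=[CH:8]/SC`, which bears C3, C4, C8 and C9, and partner B is `C=CC(=O)[CH:6]=[CH2:2]`, which bears C2 and C6. Two new bonds are needed, C4-C6 and C8-C2. C6 is the carbon next to the carbonyl and C2 is the open end of the vinyl group. In the product, `C=CC(=O)[C@H:6]1[CH2:4][CH:9]=[CH:3][C@@H:8](SC)[CH2:2]1`, the ring double bond lies between C9 and C3.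

The forecaster reasoned that the sulfur group would push electrons into the four-carbon chain and weight them toward C4. It thought that the ketone would pull electrons out of its vinyl group and make C2 the hungriest carbon. To the forecaster the best pairing would therefore join C4 to C2, whereas this path pairs them the other way round. It argued that part of the push and pull between the two molecules would be wasted that way, and it expected a barrier somewhat above that of the better pairing. It still expected a barrier below that of a plain diene with a plain alkene.

On the geometry, the forecaster expected two forming bonds of unequal length. The bond to C2 should be the shorter, it reasoned, and the bond to C6 should be the longer. It thought that the sulfur group on C8 would stretch the bond there somewhat and so soften the difference. With both gaps still open but the four-carbon chain already bent, the forecaster pictured a transition state about midway between starting materials and product.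

Now the calculation, starting with the geometry of the saddle point, which is an endo arrangement with the reacting atoms in a ring of six. The optimised structure has a C4-C6 distance of 2.35 Å at the transition state. For this bond, the forecast of 2.35 Å for C4-C6 was exactly right, which counts as a hit. At the other end of the ring the structure shows a C8-C2 distance of 2.11 Å. The forecast of 2.20 Å for C8-C2 was 0.09 Å too long, which counts as a hit.

The height of the climb comes next, and a convention is needed for it: barriers are counted from the separated molecules; unless something else is named they are given in electronic energy, in the gas phase, at ωB97M-V/def2-TZVP//B3LYP-D3(BJ)/def2-SVP. The energy that comes with the geometry itself is a barrier of 8.5 kcal/mol in electronic energy above the separated molecules at B3LYP-D3(BJ)/def2-SVP in the gas phase. That number can be taken apart, and the 20.1 kcal/mol of electronic energy to distort partner A, the 10.0 kcal/mol of electronic energy to distort partner B and the electronic interaction energy of -21.6 kcal/mol between them add up to the barrier of 8.5 kcal/mol in electronic energy above the separated molecules at B3LYP-D3(BJ)/def2-SVP in the gas phase. The calculation finds a barrier of 14.8 kcal/mol in electronic energy above the separated molecules at ωB97M-V/def2-TZVP//B3LYP-D3(BJ)/def2-SVP in the gas phase. As for the barrier, the blind forecast of 18.0 kcal/mol for the barrier in electronic energy above the separated molecules at ωB97M-V/def2-TZVP//B3LYP-D3(BJ)/def2-SVP in the gas phase was 3.2 kcal/mol too high.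

What remains is how far along the saddle point sits. A word on the yardstick: charges are IAO charges and bond orders are Wiberg bond orders in the IAO basis, at B3LYP-D3(BJ)/def2-SVP. Bond by bond, C4-C6 has covered 30% of the way to its product bond order at the transition state, and C8-C2 has covered 45% of the way to its product bond order. Over the pair, on average the two forming bonds stand at 37% of their change in bond order. On the position of the saddle point, the blind forecast that the transition state would be central does not hold: the transition state is early.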